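`C[C:8]1=[C:7](c2cccc(C#N)c2)[CH2:9]S[CH2:6]1>>C[c:8]1[c:7](-c2cccc(C#N)c2)[cH:9]s[cH:6]1.[H][H]`

`C[C:8]1=[C:7](C#N)[CH2:9]S[CH2:6]1>>C[c:8]1[c:7](C#N)[cH:9]s[cH:6]1.[H][H]`

Each of the two reactions drawn here, read from left to right, is a loss of dihydrogen from a five-membered ring (a 1,4-elimination across the ring).

The 3-cyanophenyl member and the cyano member share one ring and one set of reacting atoms. Each reactant is a dihydrothiophene: a five-membered ring of sulfur and four carbons, in which the sulfur is bonded to the methylene carbons C6 and C9, and C7 and C8 are joined by the ring's double bond. C8 carries a methyl group in both members. In both reactions the C6-H6 and H9-C9 bonds break, and the H9-H6 bond forms. C9-C7 and C8-C6 each rise to a double bond, and C7-C8 drops to a single bond. The one group that is changed stands on C7. The 3-cyanophenyl member has a benzene ring bonded to C7 through one of its carbons, with the cyano group at the meta position of that ring; the cyano member has the cyano group bonded to C7 directly. C7 is not an end of any bond that forms or breaks; it is next to C9, which loses H9, and C8 separates it from C6. The products are dihydrogen and a thiophene carrying the methyl group on C8 and the changed group on C7.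

Which barrier is the lower is said only for gaps over 1.0 kcal/mol; all barriers here are electronic energies in the gas phase; the zero of both barriers is the reactant at its lowest located minimum; both levels use one set of geometries, optimised at B3LYP-D3(BJ)/def2-SVP.

At B3LYP-D3(BJ)/def2-SVP the barrier is 59.3 kcal/mol for the 3-cyanophenyl member and 60.8 kcal/mol for the cyano member: the two lie 1.5 kcal/mol apart, and the 3-cyanophenyl member has the lower barrier.

The 3-cyanophenyl member's barrier stands at 59.5 kcal/mol and the cyano member's at 61.1 kcal/mol at B3LYP-D3(BJ)/def2-TZVP: the 3-cyanophenyl member has the lower barrier, by 1.6 kcal/mol.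

The barriers move by +0.2 kcal/mol for the 3-cyanophenyl member and by +0.3 kcal/mol for the cyano member between B3LYP-D3(BJ)/def2-SVP and B3LYP-D3(BJ)/def2-TZVP: the gap (the cyano member's barrier less the 3-cyanophenyl member's) goes from +1.5 kcal/mol to +1.6 kcal/mol and so moves by 0.1 kcal/mol.

With 245 pairs of 213 reactions of this class counted, a gap moves by 0.1 kcal/mol in the median where a barrier moves by 0.9 kcal/mol (sizes alone), and by 0.2 kcal/mol or less in eight pairs of ten; the order that is called at B3LYP-D3(BJ)/def2-SVP, in 72 pairs, stands at B3LYP-D3(BJ)/def2-TZVP in 68, is turned round in none and is too close to call in 4; this pair is one of those counted.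

With a further pair of the class in view, what the gap is at B3LYP-D3(BJ)/def2-SVP serves as the estimate at B3LYP-D3(BJ)/def2-TZVP, and eight of ten stay within 0.2 kcal/mol of that; against a gap's 0.1 kcal/mol, a barrier's own median move is 0.9 kcal/mol: twice as much or more; what is counted is what the change of level does to a pair's gap, not the error of either level.

Here the gap moves by 0.1 kcal/mol, which is within the allowance of 0.2 kcal/mol; the pair's order holds: the 3-cyanophenyl member has the lower barrier at B3LYP-D3(BJ)/def2-SVP and at B3LYP-D3(BJ)/def2-TZVP.

How often such an estimate holds was counted on some computed cases of the class; for further cases it may hold less often.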